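`C[C:1]1=[N:6][C:9](C)=[C:2](C)C1`

A methyl group sits on each of C1, C9 and C2, and one methylene carbon is bonded to both C1 and C2, in the reaction `C[C:1]1=[N:6][C:9](C)=[C:2](C)C1>>C[C:1]12C[C:2]1(C)[C:9](C)=[N:6]2`. What changes in this step is this: a carbon-carbon bond forms, a carbon-nitrogen single bond becomes a double bond, a carbon-carbon double bond becomes a single bond and a carbon-nitrogen double bond becomes a single bond; the class of this step holds steps that start from one molecule, taken from a public data set and computed anew, that share one pattern of such changes with it. The class takes in which changing bonds share an atom and leaves out all else in a structure; in size the members go up to 10 non-hydrogen atoms.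

The reactant is a single five-membered ring made up of C1, N6, C9, C2 and the methylene carbon. Its two double bonds are C1-N6 and C9-C2, and the single bond from N6 to C9 links them. N6 carries neither a substituent nor a hydrogen, and the molecule has no formal charge. C1 and C2 are both attached to the methylene carbon and are not bonded to each other. In the step, C1-C2 forms, C1-N6 drops to a single bond, C9-C2 drops to a single bond, and C9-N6 rises to a double bond. The product is bicyclic: C1-C2 is shared by a new three-membered ring, closed through the methylene carbon, and a new four-membered ring that holds N6 and C9. C1 and C2 each now bear four non-hydrogen neighbours, and C9-N6 is the one double bond.

The two barriers told here count from the minimum at the reactant end of the path; in this class one molecule passes through the saddle point; all at B3LYP-D3(BJ)/def2-SVP in the gas phase, the geometries and harmonic frequencies too. No vibration is ever at rest; what all of them keep at absolute zero is the zero-point energy, and its change enters the barrier. This step's barrier is 71.9 kcal/mol in electronic energy and 69.7 kcal/mol with zero-point energy: a correction of -2.2 kcal/mol. -0.9 kcal/mol is the median correction over 190 of the class's steps, and -1.7 kcal/mol to -0.4 kcal/mol holds four in five of them; the step told here lies under that range. On a further step of the class take 0.9 kcal/mol off the electronic barrier and keep a margin of 0.8 kcal/mol: that held in at least four of five counted steps. Here: 71.9 kcal/mol less 0.9 kcal/mol leaves 71.0 kcal/mol, against 69.7 kcal/mol computed: 1.3 kcal/mol apart, outside the margin.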